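`COC(=O)[c:9]1c(=O)o[cH:1][cH:4][cH:2]1.C[C:7](F)=[CH2:6]`

I read the groups first. C9 carries the ester group and sits next to the lactone carbonyl carbon. C1 carries the ring oxygen and one hydrogen. On the alkene, C7 carries fluorine and a methyl group. C6 is a bare methylene end. I write the step down as drawn: `COC(=O)[c:9]1c(=O)o[cH:1][cH:4][cH:2]1.C[C:7](F)=[CH2:6]>>COC(=O)[C@:9]12C(=O)O[C@H:1]([CH:4]=[CH:2]1)[C@:7](C)(F)[CH2:6]2`. As drawn, from left to right, this step is a Diels-Alder reaction of a 2-pyrone with an alkene.

Two bonds form: C9-C6 and C1-C7. C6-C7 drops to a single bond. C9-C2 and C4-C1 drop to single bonds. C2-C4 rises to a double bond.

The forecaster mistook C9 for the electron-poor end of the pyrone chain; with two carbonyl groups on C9, that end is C1. The forecaster reasoned, by the same mistake, that C1 would be the electron-rich end, though C9 is the richer of the two. It reasoned that fluorine and methyl on C7 would push electron density toward C6. From its mistaken view of the pyrone, the forecaster expected the main donor-acceptor interaction to run from C6 into C9. It expected C9-C6 to change before C1-C7. The forecaster expected one stage with a single transition state and no discrete intermediate. The forecaster thought the loss of conjugation in the pyrone ring would cost something; it thought the ester group and the supposed polar match of the partners would help. The forecaster expected a central transition state.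

Now I follow the path. I fix my terms. The level is B3LYP-D3(BJ)/def2-SVP in the gas phase and the energies are given in electronic energy, unless something else is named; a barrier is counted from the complex of the two partners. Also, by bond order is meant the Wiberg bond order in the IAO basis, by charge the IAO charge.

I watch C9 with C6 and C1 with C7. 24% into the stretch of the path in which the bonds change, the electronic energy at B3LYP-D3(BJ)/def2-SVP in the gas phase stands at 21.1 kcal/mol above the complex of the two partners; C9-C6 is 2.44 Å long (bond order 0.14), C1-C7 is 2.39 Å long (0.15).

Where does the transition state lie? The transition state comes at 45% of the stretch of the path in which the bonds change. On the progress of the forming bonds, the blind forecast that the transition state would be central does not hold: the two forming bonds have made 39% of their change in bond order at the transition state, on average: by that measure (under 40% early, over 60% late) it is early; where it lies on the way, in per cent of the stretch, is another measure.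

How high is the climb? The calculation gives a barrier in electronic energy above the complex of the two partners at ωB97M-V/def2-TZVP//B3LYP-D3(BJ)/def2-SVP in the gas phase that comes to 28.8 kcal/mol. Beside it stands a barrier in electronic energy above the complex of the two partners at B3LYP-D3(BJ)/def2-SVP in the gas phase that comes to 26.0 kcal/mol. The blind forecast of 22.0 kcal/mol for the barrier in electronic energy above the complex of the two partners at B3LYP-D3(BJ)/def2-SVP in the gas phase came out 4.0 kcal/mol too low.

Now I go back to C9-C6 and C1-C7. 76% into the stretch of the path in which the bonds change, the electronic energy at B3LYP-D3(BJ)/def2-SVP in the gas phase stands at 10.5 kcal/mol above the complex of the two partners; C9-C6 is 2.00 Å long (bond order 0.72), C1-C7 is 1.79 Å long (0.79). At 76% of that stretch the path is not yet at its end: the energy there lies 28.2 kcal/mol above the minimum at the product end of the path. The step has a reaction energy of -17.7 kcal/mol in electronic energy between the minima at the two ends of the path at B3LYP-D3(BJ)/def2-SVP in the gas phase.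

Do the bonds change in one stage or in several? The blind forecast that the path would run in one stage holds: along the path the bonds change in one stage.

Next I take C9-C6 and C1-C7 one by one. C9-C6 is half changed at 54% of the stretch of the path in which the bonds change, and C1-C7 is half changed at 51% of that stretch. Concerning the sequence, the blind forecast that C9-C6 would change before C1-C7 along the path has the numbers leaning against it: they put C1-C7 ahead, though not by enough on every measure for a firm call. On the same geometries the more reliable ωB97M-V/def2-TZVP gives this step a reaction energy of -25.3 kcal/mol.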